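`COC[C:8]1([C:6](=O)[N:2]=[N+:9]=[N-:7])CC1>>COC[C:8]1([N:2]=[C:6]=O)CC1.[N:9]#[N:7]`

`O=[C:6]([N:2]=[N+:9]=[N-:7])[C:8]1(c2ccoc2)CC1>>[N:7]#[N:9].O=[C:6]=[N:2][C:8]1(c2ccoc2)CC1`

As drawn, from left to right, either reaction is a Curtius rearrangement.

The methoxymethyl member and the 3-furyl member share one core: an acyl azide on a cyclopropane ring. That ring has three carbon atoms in each reactant. The carbonyl carbon C6 carries the azide chain N2, N9, N7 and is joined to C8, a carbon of the ring. The bond changes as drawn are the same in both members: C8-N2 forms, C8-C6 breaks and N2-N9 breaks. C6-N2 rises to a double bond, and N9-N7 rises to a triple bond. The one group that differs stands on C8 itself, an atom that gains one bond and loses another. In the methoxymethyl member, that group is a methylene carbon bearing a methoxy oxygen. In the 3-furyl member, it is a furan ring, a five-membered ring with one oxygen, attached through a carbon that has no bond to that oxygen. Every atom of either group stays outside the drawn bond changes. Each member gives two products: dinitrogen, made of N9 and N7, and an isocyanate, with the chain N2, C6 and oxygen on the ring carbon C8.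

No structure is optimised anew in the solvent model: the geometries are the gas-phase ones; the barriers are given in electronic energy, all of them at B3LYP-D3(BJ)/def2-SVP; gaps of 1.0 kcal/mol or less are left uncalled; the zero of both barriers is the reactant at its lowest located minimum. In the gas phase the barrier is 41.2 kcal/mol for the methoxymethyl member and 38.6 kcal/mol for the 3-furyl member; the 3-furyl member's is the lower by 2.6 kcal/mol. In a conductor-like polarizable continuum model of acetonitrile, the methoxymethyl member has a barrier of 38.8 kcal/mol and the 3-furyl member one of 37.1 kcal/mol, a gap of 1.7 kcal/mol with the 3-furyl member as the lower. Set against the gas phase, the conductor-like model of acetonitrile moves the methoxymethyl member's barrier by -2.4 kcal/mol and the 3-furyl member's by -1.5 kcal/mol; taken as the 3-furyl member's barrier less the methoxymethyl member's, the gap is -2.6 kcal/mol in the gas phase and -1.7 kcal/mol in the conductor-like model of acetonitrile, a move of 0.9 kcal/mol. Across 238 counted pairs of 183 reactions in this class, a barrier's move has a median size of 1.4 kcal/mol, a gap's move one of 0.3 kcal/mol, and eight of ten gaps move by no more than 0.7 kcal/mol; 100 of the pairs have a gap that is called in the gas phase: in the conductor-like model of acetonitrile the order is kept in 85 of these, turned round in none and too close to call in 15; this pair is among those counted. Turning to a further pair of the class, what the gap is in the gas phase serves as the estimate in the conductor-like model of acetonitrile, and eight of ten stay within 0.7 kcal/mol of that; the barriers themselves move at least twice as far: 1.4 kcal/mol in the median against 0.3 kcal/mol; how true the continuum model is lies outside these numbers. With 0.9 kcal/mol, the move of this pair's gap lies beyond the allowance of 0.7 kcal/mol; the pair's order holds: the 3-furyl member has the lower barrier in the gas phase and in the conductor-like model of acetonitrile.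

How often such an estimate holds was counted on some computed cases of the class; for further cases it may hold less often.

With the geometries unchanged, a better level, ωB97M-V/def2-TZVP, gives gas-phase barriers of 32.3 kcal/mol for the methoxymethyl member and 30.9 kcal/mol for the 3-furyl member. In acetonitrile, by the same solvent shifts as above, they become 29.9 kcal/mol for the methoxymethyl member and 29.4 kcal/mol for the 3-furyl member, so there the two barriers are too close to rank.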